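Look at what sits on the reacting atoms in `Cl[C:5]#[N+:6][O-:2].CCS(=O)(=O)[C:1]#[N:7]>>CCS(=O)(=O)[c:1]1[o:2][n:6][c:5](Cl)[n:7]1`: a chlorine on C5 and an ethylsulfonyl group on C1. The step drawn here, read from left to right, is a 1,3-dipolar cycloaddition of a nitrile oxide to a nitrile. What is the molecule `[O-:2][N+:6]#[C:5]Cl`? It is a short chain: C5 is triple-bonded to N6, which bears a formal plus charge, and N6 is singly bonded to O2, which bears a formal minus charge. And what about `CCS(=O)(=O)[C:1]#[N:7]`? Here C1 is triple-bonded to N7 and singly bonded to the sulfur, which holds two oxygens and an ethyl group. Which new bonds do you have to draw? Two bonds form: O2-C1 and C5-N7. The triple bonds C5-N6 and N7-C1 each become a ring bond. What is new in `CCS(=O)(=O)[c:1]1[n:7][c:5](Cl)[n:6][o:2]1`? You now have a five-membered ring of O2, N6, C5, N7 and C1, with no formal charge on N6 or O2. In that ring, C1 bears O2, N7 and the sulfur, while C5 bears N6, N7 and the chlorine. Counted from the separated molecules: electronic energies, gas phase, geometries from B3LYP-D3(BJ)/def2-SVP throughout. At M06-2X/def2-TZVP this step's barrier is 10.2 kcal/mol, at ωB97M-V/def2-TZVP 7.0 kcal/mol: a move by -3.2 kcal/mol. Its class, 66 steps computed alike, has a median of -2.9 kcal/mol for that change, with eight of ten from -3.3 kcal/mol to -2.3 kcal/mol: this step lies inside that span. The barrier at ωB97M-V/def2-TZVP of a next step computed alike is estimated by its barrier at M06-2X/def2-TZVP with the class's median added, give or take 0.6 kcal/mol: in the class itself that held for eight of ten or more of the steps. If nothing is added, this step's barrier at M06-2X/def2-TZVP is 3.2 kcal/mol off the one at ωB97M-V/def2-TZVP; the class's median added gives a sum of 7.3 kcal/mol, 0.3 kcal/mol away: within the allowance. This step is one of the 66 steps counted.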